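Let us put on the board what the forecaster could see, and what not. It had the two drawn molecules, the list of bonds that change, the method and the medium, and the questions. It had no energy, no distance, no bond order. We start from the same drawings. To fix the names, partner A is `[CH:1]#[N+:8][NH-:4]`, which bears C1, N4 and N8, and partner B is `C=CCN1C(=O)[CH:7]=[CH:2]C1=O`, which bears C2 and C7. The labelled reaction is `[CH:1]#[N+:8][NH-:4].C=CCN1C(=O)[CH:7]=[CH:2]C1=O>>C=CCN1C(=O)[C@H:7]2[CH:1]=[N:8][NH:4][C@H:2]2C1=O`.

Reading the structures: partner A is a chain of three heavy atoms, C1, N8 and N4, drawn with a positive formal charge on N8 and a negative one on N4. Partner B is a five-membered imide ring with a carbonyl group on either side of the C7-C2 double bond and an allyl group on the ring nitrogen. The ends of the chain meet the two alkene carbons. C1-C7 forms and N4-C2 forms, so a new five-membered ring is fused onto the imide ring. C7-C2 drops to a single bond. In the product `C=CCN1C(=O)[C@H:7]2[CH:1]=[N:8][NH:4][C@H:2]2C1=O` the two hydrogens at the ring fusion are fixed by the two stereocentres drawn at C7 and C2.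

Now the reasoning from the drawings alone. The forecaster reasoned that the three-atom chain would give electrons and that the alkene between two carbonyl groups would take them. The forecaster thought C1 to be the nucleophilic end of the chain, and it thought N4 would trail. It therefore expected the carbon-carbon contact to be the shorter of the two at the saddle point and the nitrogen-carbon contact the longer. The forecaster judged the pairing well matched and the reaction exothermic, so it expected an early transition state with both new bonds still long. The allyl group was thought to be remote and should leave the electronics alone. For the barrier, the forecaster argued that an unsubstituted, reactive chain and an activated alkene should meet with a small climb from the complex. It reasoned that some of that climb would go into pulling the partners out of the complex into the bonding arrangement.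

We turn to the calculation, geometry first. At the saddle point the reacting atoms C1, N8, N4, C2 and C7 form a ring of five atoms, and the path has a single stage. On the carbon side the optimised structure has a C1-C7 distance of 2.32 Å at the transition state. The forecast of 2.20 Å for C1-C7 came out 0.12 Å too short, which counts as a hit. For scale, the same pair of atoms ends at a C1-C7 distance of 1.52 Å at the product end of the path.

On the nitrogen side we find an N4-C2 distance of 2.38 Å at the transition state. As for this second contact, the forecast of 2.45 Å for N4-C2 came out 0.07 Å too long, which counts as a hit. The finished bond has an N4-C2 distance of 1.47 Å at the product end of the path.

How far have the bonds come at that point? A word on the measure before we read it: the bond orders are of Wiberg's kind, in the IAO basis and the charges are IAO charges, at B3LYP-D3(BJ)/def2-SVP. With that measure, C1-C7 stands at 24% of its change in bond order at the transition state, and N4-C2 stands at 21% of its change in bond order. Between the two, at the transition state, C1-C7 and N4-C2 are about equally far along, and the calculation assigns a synchronicity of 0.93 at the transition state. For the bonds that give up order, we read C7-C2 with a bond order of 1.59 at the transition state and C1-N8 with a bond order of 2.16. Across both new bonds, on average the two forming bonds stand at 23% of their change in bond order. On the position of the saddle point along the path, the blind forecast that the transition state would be early holds: this is an early transition state.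

The frontier orbitals belong on the board too. In the calculation the gap from the HOMO of partner A to the LUMO of partner B at B3LYP-D3(BJ)/def2-SVP, 3.7 eV, is smaller than the gap from the HOMO of partner B to the LUMO of partner A at B3LYP-D3(BJ)/def2-SVP, 6.8 eV.

Only the energies are left, and they need their convention stated once: what follows is electronic energy at ωB97X-D/def2-TZVP on geometries from B3LYP-D3(BJ)/def2-SVP in the gas phase wherever nothing else is named, with each barrier counted from the complex of the two partners. The whole step comes with a -62.0 kcal/mol reaction energy in electronic energy between the minima at the two ends of the path at ωB97X-D/def2-TZVP//B3LYP-D3(BJ)/def2-SVP in the gas phase. The climb to the saddle point is an 8.2 kcal/mol barrier in electronic energy above the complex of the two partners at ωB97X-D/def2-TZVP//B3LYP-D3(BJ)/def2-SVP in the gas phase. The blind forecast of 8.0 kcal/mol for the barrier in electronic energy above the complex of the two partners at ωB97X-D/def2-TZVP//B3LYP-D3(BJ)/def2-SVP in the gas phase came out 0.2 kcal/mol too low, which counts as a hit.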